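Begin with the drawing: `CC(C)/[CH:1]=[S+:5]/[O-:3].C/[CH:9]=[CH:6]\CC#N>>CC(C)[C@@H:1]1[S:5][O:3][C@H:9](C)[C@@H:6]1CC#N`. C1 carries an isopropyl group and one hydrogen and stands double-bonded to S5, which bears O3. On the other partner, C9 carries a methyl group and C6 a methylene that ends in a cyano group, and these two carbons share the double bond. C1-C6 and O3-C9 are the two bonds that form, and C1, S5, O3, C9 and C6 end up in a ring of five atoms. As drawn, from left to right, this step is a 1,3-dipolar cycloaddition of a sulfine (a thiocarbonyl oxide) to an alkene. This sulfine has two forms, and this step starts from the one with the larger group on carbon across from the oxygen; its barrier and reaction energy count from that form alone.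

What has to be known? There is one saddle point, but how high is it, in which kind of energy, and counted from where? Each of those has to be fixed. Take the convention first: the setting, unless another is named: electronic energy, ωB97M-V/def2-TZVP//B3LYP-D3(BJ)/def2-SVP, the gas phase, with a barrier measured from the separated molecules. The calculation gives an 18.8 kcal/mol barrier in electronic energy above the separated molecules at ωB97M-V/def2-TZVP//B3LYP-D3(BJ)/def2-SVP in the gas phase.

Is that figure safe once zero-point energy enters? The saddle point then carries a 20.4 kcal/mol barrier in electronic energy with zero-point energy above the separated molecules at ωB97M-V/def2-TZVP//B3LYP-D3(BJ)/def2-SVP in the gas phase. And in enthalpy? Here the step has a 19.6 kcal/mol barrier in enthalpy above the separated molecules at ωB97M-V/def2-TZVP//B3LYP-D3(BJ)/def2-SVP in the gas phase. Free energy is the next thing to ask for, and the computed value is a 34.3 kcal/mol barrier in free energy (harmonic, 1 atm) above the separated molecules at ωB97M-V/def2-TZVP//B3LYP-D3(BJ)/def2-SVP in the gas phase. Does the treatment of the low modes disturb this? The saddle point comes out with a 34.6 kcal/mol barrier in free energy (low modes after Grimme, 1 atm) above the separated molecules at ωB97M-V/def2-TZVP//B3LYP-D3(BJ)/def2-SVP in the gas phase.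

The standard state still has to be named. The standard state of a free energy names the reference amount of each species: for dissolved molecules it is a fixed molar concentration in place of a fixed pressure. With that change the step shows a 32.4 kcal/mol barrier in free energy (harmonic, 1 M) above the separated molecules at ωB97M-V/def2-TZVP//B3LYP-D3(BJ)/def2-SVP in the gas phase. The low-mode count answers with a 32.7 kcal/mol barrier in free energy (low modes after Grimme, 1 M) above the separated molecules at ωB97M-V/def2-TZVP//B3LYP-D3(BJ)/def2-SVP in the gas phase.

Every figure so far starts from the separated molecules. What if the count starts from the complex that the two partners form? The calculation then places a 25.3 kcal/mol barrier in electronic energy above the complex of the two partners at ωB97M-V/def2-TZVP//B3LYP-D3(BJ)/def2-SVP in the gas phase. Free energy from that zero comes to a 28.1 kcal/mol barrier in free energy (low modes after Grimme, 1 atm) above the complex of the two partners at ωB97M-V/def2-TZVP//B3LYP-D3(BJ)/def2-SVP in the gas phase. How far apart do the two zeros lie? Counted from the complex of the two partners the barrier in electronic energy at B3LYP-D3(BJ)/def2-SVP in the gas phase is 10.2 kcal/mol higher than counted from the separated molecules. The depth of the complex is no sharp number here: in a double-zeta basis close partners borrow each other's basis functions, and that lowers both the complex and the transition state by a few kcal/mol against the separated molecules.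

Where does the step lead? The path ends with a -31.7 kcal/mol reaction energy in electronic energy between the minima at the two ends of the path at B3LYP-D3(BJ)/def2-SVP in the gas phase. The step shows a -26.5 kcal/mol reaction energy in electronic energy between the minima at the two ends of the path at ωB97M-V/def2-TZVP//B3LYP-D3(BJ)/def2-SVP in the gas phase.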